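Which bonds have to be made and broken in `[CH:2]#[N+:3][CH2-:4].C[C:5](C)=[N:8]CC#N>>C[C:5]1(C)[CH:2]=[N:3][CH2:4][N:8]1CC#N`? You make C2-C5 and C4-N8, and you break no bond outright. The step drawn here, read from left to right, is a 1,3-dipolar cycloaddition of a nitrile ylide to an imine. Take the nitrile ylide, `[CH:2]#[N+:3][CH2-:4]`. What sits at its ends? C2 bears one hydrogen and is triple-bonded to N3, which carries the formal positive charge, and C4 is a methylene end with the formal negative charge. Now look at the imine, `C[C:5](C)=[N:8]CC#N`. C5 bears two methyl groups, and N8 bears a methylene that carries the cyano group. C5-N8 drops to a single bond. What do you have at the end? The product, `C[C:5]1(C)[CH:2]=[N:3][CH2:4][N:8]1CC#N`, holds a new five-membered ring of C2, N3, C4, N8 and C5, and you find no formal charges in it. N3 now has a double bond to C2 in place of the triple bond, C5 is a saturated ring carbon, C4 is a ring methylene, and N8 has three carbon neighbours. Counted from the separated molecules: electronic energies, gas phase, geometries from B3LYP-D3(BJ)/def2-SVP throughout. This step's barrier is 3.2 kcal/mol at B3LYP-D3(BJ)/def2-SVP and 6.3 kcal/mol at ωB97M-V/def2-TZVP: it moves by +3.1 kcal/mol. That move has a median of +2.3 kcal/mol in its class (30 steps computed alike) and runs from +1.9 kcal/mol to +2.9 kcal/mol in eight of ten: this step lies over the upper end of that span. For a next step of this class computed alike: add the class's median to the barrier at B3LYP-D3(BJ)/def2-SVP and allow for 0.6 kcal/mol: in eight of ten or more of these steps the sum lay that near the barrier at ωB97M-V/def2-TZVP. This step's own barriers, 3.2 kcal/mol at B3LYP-D3(BJ)/def2-SVP and 6.3 kcal/mol at ωB97M-V/def2-TZVP, differ by 3.1 kcal/mol; with the median added the sum reads 5.5 kcal/mol and misses by 0.8 kcal/mol: outside the allowance. This step is one of the 30 steps counted.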